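Drawn with its labels, `O=[C:2]1[O:4][CH2:9][CH:5]=[CH:6][C@H:8]1C(F)(F)F>>O=[C:2]=[O:4].FC(F)(F)/[CH:8]=[CH:6]/[CH:5]=[CH2:9]` places a trifluoromethyl group on C8, a carbonyl oxygen on C2, and the double bond between C5 and C6 right next to C8 and C9. The reactant is a cyclic ester with a six-membered ring that runs through C2, O4, C9, C5, C6 and C8, with C8 bonded to C2 as well. C8 is the one stereocentre of the ring and bears a single hydrogen besides the trifluoromethyl group. C9 is a methylene carbon bonded to the ester oxygen O4, and C2 stands between O4 and C8. No atom in the drawn structures bears a formal charge.

On the right stand two molecules, carbon dioxide `O=[C:2]=[O:4]` and the diene `[CH2:9]=[CH:5]/[CH:6]=[CH:8]/C(F)(F)F`, so the ring has to open at two places. Carbon dioxide takes C2, O4 and the carbonyl oxygen. Hence C8-C2 breaks and C9-O4 breaks, while O4-C2 rises to a double bond. The four remaining ring carbons form an open chain: C8-C6 rises to a double bond, C5-C9 rises to a double bond, and C6-C5 drops to a single bond. That chain is the diene, with the trifluoromethyl group on C8 at one end and a methylene end at C9. Each of the six ring bonds thus changes: two break, three rise to double bonds and one drops to a single bond. The carbonyl double bond and the bond to the trifluoromethyl carbon stay outside this set. The hydrogens stay on their carbons as well: C9 keeps two, and C5, C6 and C8 keep one each.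

Energies are electronic, at B3LYP-D3(BJ)/def2-SVP; the barrier is counted from the minimum at the reactant end of the path; each number in a solvent rests on single points at the gas-phase geometries and is set against the gas phase; 0.5 kcal/mol or less counts as about the same. The calculation assigns this ring opening a barrier of 40.8 kcal/mol in the gas phase. The conductor-like model lowers the barrier by 2.9 kcal/mol in acetonitrile and lowers it by 1.5 kcal/mol in toluene. SMD lowers the barrier by 2.5 kcal/mol in acetonitrile and lowers it by 0.8 kcal/mol in toluene. Between the conductor-like model and SMD the barrier differs most for toluene: by 0.7 kcal/mol, SMD's being the higher. Charges are IAO charges. The labelled atoms are, as drawn, the ring carbons C2, C5, C6, C8 and C9 and the ring oxygen O4; at them C8-C2 and C9-O4 break, C8-C6, C5-C9 and O4-C2 rise to double bonds, and C6-C5 drops to a single bond. At the transition state the labelled atoms bear about as much charge, signs aside, as at the reactant end of the path. Of every 100 steps computed alike whose labelled atoms bear about as much charge, signs aside, at the transition state, acetonitrile in the conductor-like model lowers the barrier in 51, leaves it about the same in 33 and raises it in 16: this step is one of the 51 with the lower barrier; in SMD acetonitrile lowers this step's barrier.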